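`[BH3-:4][NH3+:3].C/[N:8]=[CH:2]/c1ccc(Cl)cc1`

A methyl group sits on N8 of the imine `C/[N:8]=[CH:2]/c1ccc(Cl)cc1` and a para-chlorophenyl group on C2, the two atoms being joined by a double bond, while its partner, the amine borane `[BH3-:4][NH3+:3]`, has three hydrogens on B4 and three on N3, with a formal negative charge on B4 and a formal positive charge on N3. The step as drawn, with its reacting atoms labelled, is `[BH3-:4][NH3+:3].C/[N:8]=[CH:2]/c1ccc(Cl)cc1>>[BH2:4][NH2:3].C[NH:8][CH2:2]c1ccc(Cl)cc1`. The step drawn here, read from left to right, is a transfer of two hydrogens from an amine borane to an imine. Two of the six hydrogens of the amine borane take part: H3 stands on N3, and H4 stands on B4. H3-N3 breaks and B4-H4 breaks. The new bond H3-N8 forms at the nitrogen of the imine, and the new bond H4-C2 forms at its carbon. Two neighbouring atoms of one molecule thus lose a hydrogen each, and two neighbouring atoms of the other molecule each take one. C2-N8 drops to a single bond. The product from the imine is the secondary amine `C[NH:8][CH2:2]c1ccc(Cl)cc1`, where C2 bears two hydrogens and N8 bears one. The product from the amine borane is the aminoborane `[BH2:4][NH2:3]`, where B4 and N3 bear two hydrogens each and neither atom has a formal charge. In this class two molecules become two others; a reaction energy here is the product side's energy less the reactant side's, taken between the separate, relaxed molecules of the two sides; a single level serves throughout, B3LYP-D3(BJ)/def2-SVP in the gas phase, for geometries and harmonic frequencies too; free energies are for ideal gases at 298.15 K, each species at 1 atm. The electronic reaction energy of this step, -23.6 kcal/mol, becomes -22.0 kcal/mol in free energy: the correction amounts to +1.6 kcal/mol. By itself the entropy term is +0.1 kcal/mol: no molecule is gained or lost, so little free motion is traded for vibration or back; the remaining +1.5 kcal/mol of the correction comes from zero-point energy and thermal enthalpy. For the 2,071 computed steps of whatever class in which two molecules become two others, the largest with 23 non-hydrogen atoms, +1.9 kcal/mol is the median correction, and from +0.1 kcal/mol to +3.7 kcal/mol lie four in five; a step of an unknown class can go by this: add 1.9 kcal/mol to its electronic reaction energy, give or take 1.8 kcal/mol. A step run backwards has the opposite correction, though, so that estimate holds only for steps like those counted. Counting this class alone, 127 steps give a median correction of +1.8 kcal/mol, four in five between +1.1 kcal/mol and +2.8 kcal/mol; this step's own correction lies inside that range. The class's rule gives a further step's reaction energy in free energy as its electronic reaction energy plus 1.8 kcal/mol, give or take 1.0 kcal/mol, that range's farthest reach from its median; both margins are on the correction between the two kinds of energy, neither on the level's own error. Here the rule by the count of molecules yields -21.7 kcal/mol and the calculation -22.0 kcal/mol: a gap of 0.3 kcal/mol, inside that rule's margin of 1.8 kcal/mol. By the class's median, -23.6 kcal/mol plus 1.8 kcal/mol, the estimate for this step is -21.8 kcal/mol: a gap of 0.2 kcal/mol to the computed -22.0 kcal/mol, inside the class's margin of 1.0 kcal/mol; the nearer estimate is the class's.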